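`COC[C@@H:8]1[CH:4]=[CH:2][CH2:1][C:3](=O)[O:7]1`

Two bonds have to break, C1-C3 and C8-O7, and no bond forms between atoms that were apart in the reactant. Four further bonds change their order as drawn: C1-C2 rises to a double bond, C4-C8 rises to a double bond, O7-C3 rises to a double bond, and C2-C4 drops to a single bond.

The reactant `COC[C@@H:8]1[CH:4]=[CH:2][CH2:1][C:3](=O)[O:7]1` is a six-membered ring with one oxygen atom in it. C3 carries the carbonyl oxygen and is joined to O7, which gives the ring its ester group. C8 bears the methoxymethyl group, and C1 is the ring's methylene carbon. Both bonds that break lie in the ring, and they sit on opposite sides of the ester group. Once both are gone, the ring has come apart into two molecules. C3 and O7 leave as carbon dioxide, `O=C=O`. The chain C1, C2, C4, C8 stays behind as the diene `[CH2:1]=[CH:2]/[CH:4]=[CH:8]\COC`, with a methylene end at C1 and the methoxymethyl group still on C8.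

One reactant thus gives two products in this step, and three questions stand open. How high does the path climb? Where on it does the transition state lie? Do C1-C3 and C8-O7 change together, or one after the other?

Two conventions apply from here on. Throughout, by bond order is meant the Wiberg bond order in the IAO basis. In what comes, energies are given in electronic energy at B3LYP-D3(BJ)/def2-SVP in the gas phase, unless something else is named, and a barrier is counted from the minimum at the reactant end of the path.

The place to look is the pair of ring bonds that must break, C1-C3 at the ester carbon and C8-O7 at the ester oxygen. 26% into the stretch of the path in which the bonds change, the electronic energy at B3LYP-D3(BJ)/def2-SVP in the gas phase stands at 31.7 kcal/mol above the minimum at the reactant end of the path; C1-C3 is 1.56 Å long (bond order 0.90), C8-O7 is 1.92 Å long (0.65).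

Next comes the top of the path. The transition state comes at 55% of the stretch of the path in which the bonds change, and judged by how far the bond changes have come, the transition state is central. The height of this saddle point comes out as a 44.5 kcal/mol barrier in electronic energy above the minimum at the reactant end of the path at B3LYP-D3(BJ)/def2-SVP in the gas phase. Beside it stands a 51.1 kcal/mol barrier in electronic energy above the minimum at the reactant end of the path at ωB97M-V/def2-TZVP//B3LYP-D3(BJ)/def2-SVP in the gas phase.

Beyond the saddle point, the same two ring bonds come back into view, now on the descent toward the diene and carbon dioxide. 77% into the stretch of the path in which the bonds change, the electronic energy at B3LYP-D3(BJ)/def2-SVP in the gas phase stands at 36.1 kcal/mol above the minimum at the reactant end of the path; C1-C3 is 2.08 Å long (bond order 0.25), C8-O7 is 2.36 Å long (0.07).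

There remains the question of sequence. Which of the two ring bonds gives way sooner, and at which stretch of the path does each pass its midpoint? C8-O7 is half changed at 41% of the stretch of the path in which the bonds change, and C1-C3 is half changed at 61% of that stretch. At the transition state, C8-O7 is further along than C1-C3. Along the path the bonds change in one stage, and along the path C8-O7 changes before C1-C3.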